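Read from left to right, the step is drawn as `C[CH2:7][OH:9].CC(C)(C)OC[CH:4]=[O:5]>>C[CH:7]=[O:9].CC(C)(C)OC[CH2:4][OH:5]`. C7 carries a methyl group, the hydroxyl oxygen O9 and H7, and O9 carries H9. In the other molecule, C4 is the carbonyl carbon, double-bonded to O5, and it also carries a hydrogen and a methylene group. That methylene group bears a tert-butoxy group through its oxygen.

Which bonds must change? H7 leaves C7 for C4, and H9 leaves O9 for O5. H7-C4 forms and H9-O5 forms; H7-C7 breaks and O9-H9 breaks. C7-O9 rises to a double bond, and C4-O5 drops to a single bond. The two products are `CC=O` and `CC(C)(C)OCCO`.

As drawn, from left to right, this step is an uncatalysed transfer of two hydrogens from an alcohol to a carbonyl group.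

The saddle point and the minima on both sides were optimised at B3LYP-D3(BJ)/def2-SVP in the gas phase, and each other level named below is a single point on those structures. Three questions stand open. How high does the saddle point lie above the two separated molecules? What energy lies between the two sides of the equation? And how far do these two numbers differ from level to level?

The first two questions belong to the level of the optimisation. Unless something else is named, an energy here is an electronic energy at B3LYP-D3(BJ)/def2-SVP in the gas phase and a barrier is counted from the separated molecules. For this step the calculation finds a barrier that comes to 16.5 kcal/mol in electronic energy above the separated molecules at B3LYP-D3(BJ)/def2-SVP in the gas phase. Between the two sides of the step stands a reaction energy that comes to -5.0 kcal/mol in electronic energy between the separate, relaxed molecules of the two sides at B3LYP-D3(BJ)/def2-SVP in the gas phase.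

What comes from B3LYP/6-31G(d)? The saddle point there has a barrier that comes to 24.7 kcal/mol in electronic energy above the separated molecules at B3LYP/6-31G(d)//B3LYP-D3(BJ)/def2-SVP in the gas phase. With B3LYP-D3(BJ)/def2-SVP as the reference, B3LYP/6-31G(d)//B3LYP-D3(BJ)/def2-SVP gives a barrier, counted from the separated molecules, that is 8.2 kcal/mol higher, in electronic energy in the gas phase. For the two sides of the step, the calculation has a reaction energy that comes to -5.0 kcal/mol in electronic energy between the separate, relaxed molecules of the two sides at B3LYP/6-31G(d)//B3LYP-D3(BJ)/def2-SVP in the gas phase.

The next question concerns B3LYP-D3(BJ)/6-31G(d), which keeps that basis set. This single point assigns the step a barrier that comes to 20.0 kcal/mol in electronic energy above the separated molecules at B3LYP-D3(BJ)/6-31G(d)//B3LYP-D3(BJ)/def2-SVP in the gas phase. With B3LYP-D3(BJ)/def2-SVP as the reference, B3LYP-D3(BJ)/6-31G(d)//B3LYP-D3(BJ)/def2-SVP gives a barrier, counted from the separated molecules, that is 3.5 kcal/mol higher, in electronic energy in the gas phase. The two sides of the step are separated by a reaction energy that comes to -4.7 kcal/mol in electronic energy between the separate, relaxed molecules of the two sides at B3LYP-D3(BJ)/6-31G(d)//B3LYP-D3(BJ)/def2-SVP in the gas phase.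

One further functional and basis set remain: what does ωB97X-D/6-311+G(d,p) give? The two sides of the step now have a reaction energy that comes to -4.6 kcal/mol in electronic energy between the separate, relaxed molecules of the two sides at ωB97X-D/6-311+G(d,p)//B3LYP-D3(BJ)/def2-SVP in the gas phase. The saddle point comes out with a barrier that comes to 24.5 kcal/mol in electronic energy above the separated molecules at ωB97X-D/6-311+G(d,p)//B3LYP-D3(BJ)/def2-SVP in the gas phase. With B3LYP-D3(BJ)/def2-SVP as the reference, ωB97X-D/6-311+G(d,p)//B3LYP-D3(BJ)/def2-SVP gives a barrier, counted from the separated molecules, that is 8.0 kcal/mol higher, in electronic energy in the gas phase.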